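The forecaster could see two drawings, the pair of bonds that change, and the method that would be used. It could see no energy, no length and no charge from the calculation. The starting ring is `O[c+]1[n-][cH:2][n:6][nH]1`, a five-membered ring of two carbons and three nitrogens. One carbon carries a hydroxyl group, one nitrogen carries a hydrogen, and C2 carries H2. N6 sits next to C2 in the ring and has no hydrogen of its own. In the product, `OC1=[N+]=[C-:2][NH:6]N1`, the hydrogen has moved across. C2-H2 breaks. N6-H2 forms. C2 is left with two ring neighbours and nothing else attached. C2 and N6 are joined directly, so the three reacting atoms make a three-membered ring at the top of the path.

The forecaster reasoned that a hydrogen bridging two directly joined ring atoms would have to sit at a very acute angle. It reasoned that the ring would hold C2 and N6 at a fixed distance and would offer no relief. The forecaster judged that the product would lie well above the starting ring, with the bare carbon helped by only one hydrogen-bearing nitrogen neighbour. It expected the way back from product to starting ring to be demanding in its own right, and it reasoned that the cost of the product would come on top of that in the forward direction. The hydroxyl group was thought to matter only weakly, being on the remote carbon. From a costly product the forecaster inferred that the transition state would look like the product. It pictured the bond from carbon to hydrogen as substantially stretched, and it expected the hydrogen to sit closer to N6 than to C2.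

Now to the geometry that the calculation gives. The starting ring has C2-H2 at 1.09 Å at the reactant end of the path, and the product has N6-H2 at 1.01 Å at the product end of the path. Between these two stands the saddle point, where the calculation finds N6-H2 at 1.23 Å and C2-H2 at 1.35 Å at the transition state. The motion over the top is marked by a single imaginary frequency of 1545i cm-1, and the path runs in one stage.

How far have the two bonds changed at that point? A word on definitions comes in here: the charges are IAO charges and the bond orders are of Wiberg's kind, in the IAO basis, at B3LYP-D3(BJ)/def2-SVP. The calculation gives a bond order of 0.47 for N6-H2 at the transition state and a bond order of 0.41 for C2-H2. Put as progress, the two forming and breaking bonds have made 55% of their change in bond order on average. The charges tell where the electrons sit while the hydrogen is in transit. The calculation puts 0.16 e on H2 at the reactant end of the path and 0.06 e on C2. At the saddle point it puts 0.27 e on H2 at the transition state and -0.11 e on C2.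

What does the climb cost? For the energies, what follows is electronic energy at M06-2X/def2-TZVP on geometries from B3LYP-D3(BJ)/def2-SVP in the gas phase wherever nothing else is named, with each barrier counted from the minimum at the reactant end of the path. The calculation gives a barrier of 80.5 kcal/mol in electronic energy above the minimum at the reactant end of the path at M06-2X/def2-TZVP//B3LYP-D3(BJ)/def2-SVP in the gas phase. The product end comes with a reaction energy of 50.9 kcal/mol in electronic energy between the minima at the two ends of the path at M06-2X/def2-TZVP//B3LYP-D3(BJ)/def2-SVP in the gas phase. A check with the other methods is available too: on this one geometry the barrier in electronic energy above the minimum at the reactant end of the path in the gas phase comes to 81.7 kcal/mol at B3LYP-D3(BJ)/def2-SVP, 79.1 kcal/mol at ωB97M-V/def2-TZVP and 80.5 kcal/mol at M06-2X/def2-TZVP.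

That leaves the four guesses, taken one at a time. On the height of the climb, the blind forecast of 72.0 kcal/mol for the barrier in electronic energy above the minimum at the reactant end of the path at M06-2X/def2-TZVP//B3LYP-D3(BJ)/def2-SVP in the gas phase came out 8.5 kcal/mol too low. On the new bond to nitrogen, the blind forecast of 1.28 Å for N6-H2 at the transition state came out 0.05 Å too long, which counts as a hit. On the old bond to carbon, the forecast of 1.38 Å for C2-H2 came out 0.03 Å too long, which counts as a hit. On the look of the saddle point, the blind forecast that the transition state would be late does not hold: this is a central transition state.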